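Which bonds change in `C[N+:4](C)([O-:9])[CH2:1][CH2:5]C=O>>C[N:4](C)[OH:9].O=C[CH:5]=[CH2:1]`, and what barrier does the calculation give for this step? The step drawn here, read from left to right, is a Cope elimination. H5-O9 has to form, and H5-C5 and C1-N4 have to break. The reactant, `C[N+:4](C)([O-:9])[CH2:1][CH2:5]C=O`, is an amine oxide: N4 carries two methyl groups, the formally negative O9 and the methylene carbon C1, and it bears the formal positive charge. C1 is bonded to C5, a methylene carbon that holds H5 and the aldehyde group. Two molecules come out of the step: the neutral dimethylhydroxylamine `C[N:4](C)[OH:9]`, in which O9 now bears the former H5, and the unsaturated aldehyde `[CH2:1]=[CH:5]C=O`, in which C5-C1 rises to a double bond. Barriers from the reactant at its lowest located minimum, in electronic energy, in the gas phase, on geometries optimised at B3LYP-D3(BJ)/def2-SVP. This step's barrier reads 6.0 kcal/mol at B3LYP/def2-SVP and 6.1 kcal/mol at B3LYP-D3(BJ)/def2-SVP, a move by +0.1 kcal/mol. Among the 58 steps of its class computed alike the median move is +0.6 kcal/mol; between -0.2 kcal/mol and +1.3 kcal/mol lie eight of ten: this step lies inside that span. Here the allowance outweighs the class's median move, +0.6 kcal/mol; for a next step computed alike expect the barrier at B3LYP-D3(BJ)/def2-SVP within 0.8 kcal/mol of its barrier at B3LYP/def2-SVP plus the class's median: it held in eight of ten or more of these steps. Left as it stands, this step's 6.0 kcal/mol at B3LYP/def2-SVP lies 0.1 kcal/mol from its barrier at B3LYP-D3(BJ)/def2-SVP; adding the median gives 6.6 kcal/mol and leaves 0.5 kcal/mol: within the allowance; on this step the median added makes the miss larger, not smaller. This step is one of the 58 steps counted.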